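The bonds to be made in `C[C:9]#[N+:2][CH2-:5].C[C:3]#[C:6]c1c(F)c(F)c(F)c(F)c1F>>C[C:9]1=[N:2][CH2:5][C:3](C)=[C:6]1c1c(F)c(F)c(F)c(F)c1F` are C9-C6 and C5-C3, and none has to be broken outright. As drawn, from left to right, this step is a 1,3-dipolar cycloaddition of a nitrile ylide to an alkyne. The ylide `[CH2-:5][N+:2]#[C:9]C` has its reacting atoms in a chain from C9 through N2 to C5. C9 carries a methyl group and is triply bonded to N2, which bears the formal positive charge. C5 is a methylene end with two hydrogens and the formal negative charge. The alkyne `C[C:3]#[C:6]c1c(F)c(F)c(F)c(F)c1F` is internal: its triple bond joins C3 and C6. C3 carries a methyl group, and C6 carries a pentafluorophenyl ring, a benzene ring with a fluorine atom on each of its five other positions. That aryl ring is the one ring present in either molecule as drawn. In the drawing, C5 joins the methyl-bearing C3, and C9 joins C6, the carbon with the pentafluorophenyl ring. The product `C[C:9]1=[N:2][CH2:5][C:3](C)=[C:6]1c1c(F)c(F)c(F)c(F)c1F` is neutral and holds one new five-membered ring, made of C9, N2, C5, C3 and C6. In that ring C6-C3 is drawn as a double bond, N2 is an imine nitrogen double-bonded to C9, and C5 is a saturated ring carbon between N2 and C3. Geometries from B3LYP-D3(BJ)/def2-SVP; on them electronic energies in the gas phase, barriers from the complex of the two partners. The barrier of this step: 12.3 kcal/mol at B3LYP-D3(BJ)/def2-SVP; 12.6 kcal/mol at ωB97M-V/def2-TZVP; the move, +0.3 kcal/mol. For that change the class's median is +1.2 kcal/mol over 42 steps computed alike; eight of ten lie between +0.4 kcal/mol and +1.8 kcal/mol; this step lies under the lower end of that span. For a next step computed alike expect the barrier at ωB97M-V/def2-TZVP within 0.8 kcal/mol of its barrier at B3LYP-D3(BJ)/def2-SVP plus the class's median: it held in eight of ten or more of these steps. This step's own barriers, 12.3 kcal/mol at B3LYP-D3(BJ)/def2-SVP and 12.6 kcal/mol at ωB97M-V/def2-TZVP, differ by 0.3 kcal/mol; with the median added the sum reads 13.5 kcal/mol and misses by 0.9 kcal/mol: outside the allowance; for this one step adding the median widens the miss. This step belongs to the 42 steps counted.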